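`C[C@@:3]1(c2ncco2)[CH2:8][C:6](=O)[O:4]1`

The bonds that have to be made and broken, by label: C8-C6, C3-O4, C8-C3 and O4-C6, all in `C[C@@:3]1(c2ncco2)[CH2:8][C:6](=O)[O:4]1>>C[C:3](c1ncco1)=[CH2:8].O=[C:6]=[O:4]`. As drawn, from left to right, this step is a loss of carbon dioxide from a beta-lactone ([2+2] cycloreversion to an alkene).

The reactant is built on a four-membered ring: C3 is joined to C8, C8 to C6, C6 to O4, and O4 back to C3. That ring holds three carbons and one oxygen. C6 is the carbonyl carbon of the lactone: besides its ring bonds to C8 and O4, it carries a double bond to an oxygen outside the ring. O4 is the ring oxygen, with a single bond to each of C6 and C3. C8 is a methylene carbon, with two hydrogens and its two ring bonds. C3 bears no hydrogen: its four bonds go to O4, C8, a methyl group and an oxazole ring, which makes it a stereocentre as drawn. The oxazole is a five-membered ring of three carbons, one nitrogen and one oxygen, attached to C3 through the ring carbon that lies between its nitrogen and its oxygen. The methyl group and the oxazole ring have no bond on the list of changes.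

Two bonds of the four-membered ring break, C8-C6 and C3-O4, and they are opposite sides of that ring. In the same step, C8-C3 rises to a double bond and O4-C6 rises to a double bond. What is new comes as two molecules. One is the alkene `[CH2:8]=[C:3](C)c1ncco1`, whose C3 bears the methyl group, the oxazole ring and the double bond to C8, with C8 now a terminal methylene. The other is carbon dioxide, `O=[C:6]=[O:4]`, in which C6 has double bonds to O4 and to the former carbonyl oxygen.

In this class one molecule passes through the saddle point; level, geometries and harmonic frequencies: B3LYP-D3(BJ)/def2-SVP; an ideal gas, 298.15 K, 1 atm; barriers count from the reactant at its lowest located minimum. A Gibbs free energy of activation adds to the electronic barrier the changes in zero-point energy, thermal enthalpy and, times minus the temperature, entropy. In electronic energy 28.9 kcal/mol, in free energy 26.1 kcal/mol: this reaction's correction comes to -2.8 kcal/mol. One molecule keeps its translation and nearly all its rotation: the entropy term alone comes to -0.8 kcal/mol. Over 170 counted reactions of the class: a median of -2.9 kcal/mol, -3.4 kcal/mol to -2.3 kcal/mol for four in five; here it lies inside that range. What to try on a further reaction of the class: take off 2.9 kcal/mol, allow a margin of 0.6 kcal/mol; at least four cases in five stayed inside that. Here: 28.9 kcal/mol less 2.9 kcal/mol leaves 26.0 kcal/mol, against 26.1 kcal/mol computed: 0.1 kcal/mol apart, inside the margin.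

How often such an estimate holds was counted on some computed cases of the class; for further cases it may hold less often.

This step's electronic barrier is better taken from ωB97M-V/def2-TZVP, which on the same geometries gives 37.6 kcal/mol.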